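`Br[C:5](/[CH:9]=[CH:6]\[CH:7]=[CH2:2])=[CH2:3]>>Br[C:5]1=[CH:9][CH:6]=[CH:7][CH2:2][CH2:3]1` and `OC[C:5](/[CH:9]=[CH:6]\[CH:7]=[CH2:2])=[CH2:3]>>OC[C:5]1=[CH:9][CH:6]=[CH:7][CH2:2][CH2:3]1`.

The two reactions shown share their class: either one, taken from left to right as drawn, is a 6 pi electrocyclic ring closure.

What stays the same in the bromo member and the hydroxymethyl member: the left-hand side is an open chain of six carbons, running C2, C7, C6, C9, C5, C3, with double bonds at C2-C7, C6-C9 and C5-C3. The right-hand side is a six-membered ring with two double bonds. The one new bond is C2-C3, which joins the two chain ends and closes the ring. C7-C6 rises to a double bond, and so does C9-C5. C2-C7 drops to a single bond, as do C6-C9 and C5-C3. The one group changed stands on C5: a bromine atom in the bromo member, a hydroxymethyl group, attached through its carbon, in the hydroxymethyl member. On each side it sits on C5, an atom whose bonds change, and next to C3, an atom of the new bond.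

The level B3LYP-D3(BJ)/def2-SVP and electronic energy are common to the four reaction energies; for both members the reaction energy is taken between the reactant and the product, each at its lowest located minimum, right-hand side less left-hand side; the same structures, those optimised in the gas phase, are used in both media; lower means further towards the negative; at 1.0 kcal/mol or less apart, two reaction energies are too close to call.

Taken in the gas phase, the reaction energy is -21.2 kcal/mol in the bromo member's case and -20.1 kcal/mol in the hydroxymethyl member's; the two differ by 1.1 kcal/mol, with the bromo member the lower.

The bromo member has a reaction energy of -20.9 kcal/mol in a conductor-like polarizable continuum model of toluene, the hydroxymethyl member one of -20.0 kcal/mol, 0.9 kcal/mol from each other: no lower member is named.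

The hydroxymethyl member's reaction energy less the bromo member's equals the energy of an exchange on paper, in which the hydroxymethyl member's reaction runs forwards and the bromo member's backwards.

The bromo member's reaction energy shifts by +0.3 kcal/mol between the gas phase and the conductor-like model of toluene; the hydroxymethyl member's shifts by +0.1 kcal/mol; the difference between the two changes by 0.2 kcal/mol, from +1.1 kcal/mol to +0.9 kcal/mol.

For 108 pairs from 88 reactions of the class, one reaction energy shifts by 0.2 kcal/mol and a pair's difference by 0.1 kcal/mol (median sizes); in eight pairs out of ten the difference changes by 0.3 kcal/mol at most; for the 81 pairs that can be ranked in the gas phase, the ranking in the conductor-like model of toluene is the same in 77, reversed in none and too close to call in 4; this pair is part of that count.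

If the pair is a new one of this class, take the difference as it stands in the gas phase and use that value in the conductor-like model of toluene: eight pairs out of ten stay within 0.3 kcal/mol; of the 81 ranked pairs the ranking survives in 77; the 0.1 kcal/mol of a difference compares with 0.2 kcal/mol for a reaction energy on its own: at least double; the counts compare one setting with the other and give no verdict on the continuum model.

The rule, applied to this pair, misses by 0.2 kcal/mol, within the 0.3 kcal/mol allowed; in the gas phase the lower reaction energy belongs to the bromo member; in the conductor-like model of toluene the call is too close.

How often such an estimate holds was counted on some computed cases of the class; for further cases it may hold less often.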